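I start with the two molecules as drawn: `Br/[CH:7]=[CH:3]/[CH:8]=[CH2:4].O=C(C(F)(F)F)[C:9]1=[CH:5]CCC1>>O=C(C(F)(F)F)[C@:9]12CCC[C@H:5]1[C@H:7](Br)[CH:3]=[CH:8][CH2:4]2`.

Bromine sits on C7, at one end of the four-carbon chain. C4, at the other end, carries only hydrogens. In the second molecule, C9 bears a carbonyl group, and that carbonyl carbon carries a trifluoromethyl group. C5 stands next to C9 and carries one hydrogen. C9 and C5 share a double bond inside a five-membered ring.

Now the bonds. C4-C9 forms. C7-C5 forms. C4 meets C9 and C7 meets C5, so a new six-membered ring closes on the five-membered one. In the drawn product, C9-C5 drops to a single bond, and so do C3-C7 and C4-C8. C8-C3 rises to a double bond. Bromine stays on C7.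

The step drawn here, read from left to right, is a Diels-Alder reaction.

The group on the reacting carbon of the ring sits under the diene's two inner atoms, and the ring that holds the reacting double bond points away from them.

I take the saddle point as optimised at B3LYP-D3(BJ)/def2-SVP. There the reacting atoms form a ring of six atoms. The minima on both sides were optimised at that level too. Every other level is a single point on those geometries. So I have three questions. How high is the barrier at the geometry's own level? What does each other level give? How far does each lie from the geometry's own level?

I need a number now. Unless the sentence names something else, read every energy as electronic energy at B3LYP-D3(BJ)/def2-SVP in the gas phase and every barrier as measured from the separated molecules. The calculation gives a 9.2 kcal/mol barrier above the separated molecules, in electronic energy at B3LYP-D3(BJ)/def2-SVP in the gas phase.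

I go through the others one functional after another, one basis set after another. I begin with a 9.5 kcal/mol barrier above the separated molecules, in electronic energy at B3LYP-D3(BJ)/6-31G(d)//B3LYP-D3(BJ)/def2-SVP in the gas phase. Next I write down a 23.3 kcal/mol barrier above the separated molecules, in electronic energy at B3LYP/def2-SVP//B3LYP-D3(BJ)/def2-SVP in the gas phase. Its partner in the other basis set has a 23.6 kcal/mol barrier above the separated molecules, in electronic energy at B3LYP/6-31G(d)//B3LYP-D3(BJ)/def2-SVP in the gas phase. Two levels remain. One has a 12.4 kcal/mol barrier above the separated molecules, in electronic energy at M06-2X/6-31G(d)//B3LYP-D3(BJ)/def2-SVP in the gas phase. The other has a 7.9 kcal/mol barrier above the separated molecules, in electronic energy at PBE0-D3(BJ)/def2-SVP//B3LYP-D3(BJ)/def2-SVP in the gas phase.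

Now the reaction energies, in the same order. The geometry's own level gives a -39.4 kcal/mol reaction energy between the separate, relaxed molecules of the two sides, in electronic energy at B3LYP-D3(BJ)/def2-SVP in the gas phase. I note a -39.3 kcal/mol reaction energy between the separate, relaxed molecules of the two sides, in electronic energy at B3LYP-D3(BJ)/6-31G(d)//B3LYP-D3(BJ)/def2-SVP in the gas phase. Then I write down a -26.2 kcal/mol reaction energy between the separate, relaxed molecules of the two sides, in electronic energy at B3LYP/def2-SVP//B3LYP-D3(BJ)/def2-SVP in the gas phase. Its partner has a -26.1 kcal/mol reaction energy between the separate, relaxed molecules of the two sides, in electronic energy at B3LYP/6-31G(d)//B3LYP-D3(BJ)/def2-SVP in the gas phase. Next comes a -45.5 kcal/mol reaction energy between the separate, relaxed molecules of the two sides, in electronic energy at M06-2X/6-31G(d)//B3LYP-D3(BJ)/def2-SVP in the gas phase. I close the set with a -48.6 kcal/mol reaction energy between the separate, relaxed molecules of the two sides, in electronic energy at PBE0-D3(BJ)/def2-SVP//B3LYP-D3(BJ)/def2-SVP in the gas phase.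

That leaves the third question, and I keep the order of levels. To begin, in electronic energy in the gas phase, the change from B3LYP-D3(BJ)/def2-SVP to B3LYP-D3(BJ)/6-31G(d)//B3LYP-D3(BJ)/def2-SVP moves the barrier, counted from the separated molecules, by 0.3 kcal/mol: the two values count as about the same. Next, in electronic energy in the gas phase, the change from B3LYP-D3(BJ)/def2-SVP to B3LYP/def2-SVP//B3LYP-D3(BJ)/def2-SVP raises the barrier, counted from the separated molecules, by 14.1 kcal/mol. For the third level, in electronic energy in the gas phase, the change from B3LYP-D3(BJ)/def2-SVP to B3LYP/6-31G(d)//B3LYP-D3(BJ)/def2-SVP raises the barrier, counted from the separated molecules, by 14.4 kcal/mol. For the fourth, in electronic energy in the gas phase, the change from B3LYP-D3(BJ)/def2-SVP to M06-2X/6-31G(d)//B3LYP-D3(BJ)/def2-SVP raises the barrier, counted from the separated molecules, by 3.2 kcal/mol. For the fifth, in electronic energy in the gas phase, the change from B3LYP-D3(BJ)/def2-SVP to PBE0-D3(BJ)/def2-SVP//B3LYP-D3(BJ)/def2-SVP lowers the barrier, counted from the separated molecules, by 1.3 kcal/mol.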